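`Cl/[CH:8]=[CH:3]/[CH:9]=[CH2:1].O=C1C=C(Br)C(=O)[CH:2]=[CH:6]1`

Six atoms carry every change of bonding in this step: C1, C9, C3 and C8 of the chlorodiene `C=C/C=C/Cl`, and C2 and C6 of the bromoquinone `O=C1C=CC(=O)C(Br)=C1`. At the saddle point these reacting atoms form a ring of six atoms, and the approach is endo. The labelled equation is `Cl/[CH:8]=[CH:3]/[CH:9]=[CH2:1].O=C1C=C(Br)C(=O)[CH:2]=[CH:6]1>>O=C1C=C(Br)C(=O)[C@@H:2]2[CH2:1][CH:9]=[CH:3][C@H:8](Cl)[C@H:6]12`.

The drawn structures fix what has to happen. C1 is the methylene end of the diene and C8 the end that bears chlorine. C2 and C6 are the two carbons of the quinone double bond that carries only hydrogen; the bromine stands on the other double bond of that ring and takes no part. C1-C2 forms and C8-C6 forms. C1-C9 drops to a single bond, C3-C8 drops to a single bond, and C2-C6 drops to a single bond, while C9-C3 rises to a double bond. The product `O=C1C=C(Br)C(=O)[C@@H:2]2[CH2:1][CH:9]=[CH:3][C@H:8](Cl)[C@H:6]12` is a bicycle with three stereocentres, at C2, C6 and C8.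

The saddle point and the minima on both sides were optimised at B3LYP-D3(BJ)/def2-SVP in the gas phase; every other level treated here is a single point on those structures. Three questions are then open. How high is the barrier at the level of the geometries? What does each of the other two levels give for it? By how much does each differ from the geometry's own level? On convention, what follows is electronic energy at B3LYP-D3(BJ)/def2-SVP in the gas phase wherever nothing else is named, with each barrier counted from the separated molecules.

For the cycloaddition itself, with the saddle point and the minima on both sides kept as optimised at B3LYP-D3(BJ)/def2-SVP, the barrier in electronic energy above the separated molecules in the gas phase comes to 6.3 kcal/mol at B3LYP-D3(BJ)/def2-SVP, 4.0 kcal/mol at PBE0-D3(BJ)/def2-SVP and 7.5 kcal/mol at PBE0-D3(BJ)/def2-TZVP.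

The reaction energies form a separate matter. The geometry's own level yields a reaction energy of -44.0 kcal/mol in electronic energy between the separate, relaxed molecules of the two sides at B3LYP-D3(BJ)/def2-SVP in the gas phase. The second level in the series yields a reaction energy of -53.7 kcal/mol in electronic energy between the separate, relaxed molecules of the two sides at PBE0-D3(BJ)/def2-SVP//B3LYP-D3(BJ)/def2-SVP in the gas phase. The third has a reaction energy of -45.2 kcal/mol in electronic energy between the separate, relaxed molecules of the two sides at PBE0-D3(BJ)/def2-TZVP//B3LYP-D3(BJ)/def2-SVP in the gas phase.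

There remain the shifts of the barrier, taken in the same order of levels. For this saddle point, going from B3LYP-D3(BJ)/def2-SVP to PBE0-D3(BJ)/def2-SVP//B3LYP-D3(BJ)/def2-SVP, in electronic energy in the gas phase, lowers the barrier, counted from the separated molecules, by 2.3 kcal/mol. With the remaining level, going from B3LYP-D3(BJ)/def2-SVP to PBE0-D3(BJ)/def2-TZVP//B3LYP-D3(BJ)/def2-SVP, in electronic energy in the gas phase, raises the barrier, counted from the separated molecules, by 1.2 kcal/mol.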